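Question: what is meant by the barrier of the cycloaddition of `C[C:3]1=[CH:7][CH:4]=[CH:5]C1` with `O=C/[CH:1]=[CH:9]/Cl`, and how does the quoted value depend on the kind of energy and on the level of theory?

Start with the groups at the reacting atoms. C3 of the five-membered ring carries a methyl group, while C5 carries only hydrogen. In the other molecule C1 bears the aldehyde group and C9 bears chlorine. C3-C9 forms and C5-C1 forms, giving `C[C@]12C=C[C@H](C1)[C@H](C=O)[C@H]2Cl`. The reacting atoms make a ring of six at the exo saddle point.

The forecaster reasoned that the ring keeps the diene ready to react, so that it should pay nothing to reach that shape. It thought that the aldehyde group would make the partner a good acceptor. It expected attraction between the two molecules to help as well. Against this, the forecaster argued that the methyl group on C3 and the chlorine on C9 would get in each other's way. It also expected the exo approach to forgo extra overlap with the aldehyde group. For the reaction energy, the forecaster reasoned that exchanging two pi bonds for two sigma bonds should release much energy, but that lost conjugation and the new quaternary carbon would take some back.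

The convention comes next: energies are given in electronic energy at ωB97M-V/def2-TZVP//B3LYP-D3(BJ)/def2-SVP in the gas phase, unless something else is named, and a barrier is counted from the separated molecules. For this saddle point the calculation finds a barrier in electronic energy above the separated molecules at ωB97M-V/def2-TZVP//B3LYP-D3(BJ)/def2-SVP in the gas phase that comes to 13.3 kcal/mol. On the height, the blind forecast of 18.0 kcal/mol for the barrier in electronic energy above the separated molecules at ωB97M-V/def2-TZVP//B3LYP-D3(BJ)/def2-SVP in the gas phase lies 4.7 kcal/mol over the calculated value. The blind forecast of -33.0 kcal/mol for the reaction energy in electronic energy between the separate, relaxed molecules of the two sides at ωB97M-V/def2-TZVP//B3LYP-D3(BJ)/def2-SVP in the gas phase lies 1.9 kcal/mol under the calculated value and counts as a hit.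

Now the kind of energy. Going from electronic energy to electronic energy with zero-point energy at B3LYP-D3(BJ)/def2-SVP in the gas phase raises the barrier, counted from the separated molecules, by 2.0 kcal/mol. Going from electronic energy to enthalpy at B3LYP-D3(BJ)/def2-SVP in the gas phase raises the barrier, counted from the separated molecules, by 1.1 kcal/mol. The free energy of activation is the difference in free energy between the saddle point and the starting molecules, with thermal and entropic terms included. Going from electronic energy to free energy (harmonic, 1 atm) at B3LYP-D3(BJ)/def2-SVP in the gas phase raises the barrier, counted from the separated molecules, by 15.8 kcal/mol. With the other treatment of the soft vibrations, going from electronic energy to free energy (low modes after Grimme, 1 atm) at B3LYP-D3(BJ)/def2-SVP in the gas phase raises the barrier, counted from the separated molecules, by 16.0 kcal/mol. At the other standard state the result is a barrier in free energy (harmonic, 1 M) above the separated molecules at ωB97M-V/def2-TZVP//B3LYP-D3(BJ)/def2-SVP in the gas phase that comes to 27.2 kcal/mol.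

Finally the level of theory: keeping the structures of the saddle point and of the minima on both sides as B3LYP-D3(BJ)/def2-SVP gave them, the barrier in electronic energy above the separated molecules in the gas phase is 6.8 kcal/mol at B3LYP-D3(BJ)/def2-SVP, 4.4 kcal/mol at PBE0-D3(BJ)/def2-SVP, 11.2 kcal/mol at ωB97X-D/def2-SVP, 16.2 kcal/mol at ωB97X-D/def2-TZVP and 13.3 kcal/mol at ωB97M-V/def2-TZVP.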